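`Cl/[CH:4]=[CH:1]/[CH:6]=[CH2:8].C1CC1[CH:7]=[O:3]`

Six atoms carry every change of bonding in this step, and at the saddle point they form a ring of six atoms: C4, C1, C6 and C8 of the chlorodiene `C=C/C=C/Cl`, and C7 and O3 of the aldehyde `O=CC1CC1`. The labelled reaction is `Cl/[CH:4]=[CH:1]/[CH:6]=[CH2:8].C1CC1[CH:7]=[O:3]>>Cl[C@@H:4]1[CH:1]=[CH:6][CH2:8][O:3][C@H:7]1C1CC1`. C4 bears the chlorine, C7 bears the cyclopropyl group. C4-C7 forms and C8-O3 forms. Within the diene, C4-C1 drops to a single bond, C6-C8 drops to a single bond, and C1-C6 rises to a double bond. The carbonyl bond C7-O3 drops to a single bond. The product `Cl[C@@H]1C=CCO[C@H]1C1CC1` is a dihydropyran with chlorine and cyclopropyl on neighbouring ring carbons, and the transition state that leads to it is the exo one.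

The saddle point and the minima on both sides were optimised at B3LYP-D3(BJ)/def2-SVP in the gas phase. Each of the two other levels considered here enters as a single point on those geometries. What a review of this case can show is limited to these three levels and this one saddle point. Two questions are open. What does a change of basis set under the same functional do to the barrier? What does the change to the other functional with its own basis set do to it?

A convention is needed for the energies: unless something else is named, an energy here is an electronic energy at B3LYP-D3(BJ)/def2-SVP in the gas phase, and a barrier is counted from the separated molecules.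

The change of basis set comes first: set against B3LYP-D3(BJ)/def2-SVP, B3LYP-D3(BJ)/6-31G(d)//B3LYP-D3(BJ)/def2-SVP moves the barrier, counted from the separated molecules, by 0.2 kcal/mol, which counts as about the same, both in electronic energy in the gas phase. Then the third level: set against B3LYP-D3(BJ)/def2-SVP, ωB97X-D/def2-TZVP//B3LYP-D3(BJ)/def2-SVP raises the barrier, counted from the separated molecules, by 7.6 kcal/mol, both in electronic energy in the gas phase.

How high, then, is the barrier at each level? In the same order of levels, on the geometries optimised at B3LYP-D3(BJ)/def2-SVP, the saddle point's and those of the minima on both sides, the barrier in electronic energy above the separated molecules in the gas phase comes to 22.6 kcal/mol at B3LYP-D3(BJ)/def2-SVP, 22.5 kcal/mol at B3LYP-D3(BJ)/6-31G(d) and 30.2 kcal/mol at ωB97X-D/def2-TZVP.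

The reaction energies are taken apart from the barriers. For the geometry's own level the computed result is a reaction energy of -24.4 kcal/mol in electronic energy between the separate, relaxed molecules of the two sides at B3LYP-D3(BJ)/def2-SVP in the gas phase. With the other basis set the calculation finds a reaction energy of -23.9 kcal/mol in electronic energy between the separate, relaxed molecules of the two sides at B3LYP-D3(BJ)/6-31G(d)//B3LYP-D3(BJ)/def2-SVP in the gas phase. The third level yields a reaction energy of -22.8 kcal/mol in electronic energy between the separate, relaxed molecules of the two sides at ωB97X-D/def2-TZVP//B3LYP-D3(BJ)/def2-SVP in the gas phase.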